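What does "the barrier" mean for the step `FC(F)(F)c1cccc(/[CH:2]=[S+:4]/[O-:7])c1.FC(F)(F)[C:8]#[CH:6]>>FC(F)(F)c1cccc([C@H:2]2[S:4][O:7][CH:6]=[C:8]2C(F)(F)F)c1`, and which numbers can stand for it?

Two bonds have to be made, C2-C8 and O7-C6. C2-S4 drops to a single bond, and C8-C6 goes from a triple bond to a double bond. C2 carries the aryl ring with its trifluoromethyl group, C8 carries the other trifluoromethyl group, and C6 carries a hydrogen. S4 and O7 stay joined, so the product holds a ring of five atoms: C2, S4, O7, C6 and C8. The step drawn here, read from left to right, is a 1,3-dipolar cycloaddition of a sulfine (a thiocarbonyl oxide) to an alkyne.

Three things are open. How high is the saddle point in each kind of energy? From which zero is the climb counted? Where does the step lead?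

Energies are given in electronic energy at ωB97M-V/def2-TZVP//B3LYP-D3(BJ)/def2-SVP in the gas phase, unless something else is named, and a barrier is counted from the separated molecules. The bare electronic energy comes first: the step has a barrier of 14.6 kcal/mol in electronic energy above the separated molecules at ωB97M-V/def2-TZVP//B3LYP-D3(BJ)/def2-SVP in the gas phase. Zero-point energy is the next term, and with it the step has a barrier of 15.6 kcal/mol in electronic energy with zero-point energy above the separated molecules at ωB97M-V/def2-TZVP//B3LYP-D3(BJ)/def2-SVP in the gas phase. In enthalpy the calculation places the saddle point at a barrier of 15.1 kcal/mol in enthalpy above the separated molecules at ωB97M-V/def2-TZVP//B3LYP-D3(BJ)/def2-SVP in the gas phase. Free energy is the next kind to take up, and here the same saddle point comes out with a barrier of 28.0 kcal/mol in free energy (harmonic, 1 atm) above the separated molecules at ωB97M-V/def2-TZVP//B3LYP-D3(BJ)/def2-SVP in the gas phase. With the low modes treated after Grimme, the step has a barrier of 29.2 kcal/mol in free energy (low modes after Grimme, 1 atm) above the separated molecules at ωB97M-V/def2-TZVP//B3LYP-D3(BJ)/def2-SVP in the gas phase.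

The standard state remains to be varied. For a dissolved species the standard state of a free energy is a reference concentration, taken as molar, at which each species is counted, in place of a reference pressure. On the molar footing the harmonic free energy becomes a barrier of 26.1 kcal/mol in free energy (harmonic, 1 M) above the separated molecules at ωB97M-V/def2-TZVP//B3LYP-D3(BJ)/def2-SVP in the gas phase. The Grimme treatment on the same footing brings a barrier of 27.3 kcal/mol in free energy (low modes after Grimme, 1 M) above the separated molecules at ωB97M-V/def2-TZVP//B3LYP-D3(BJ)/def2-SVP in the gas phase.

All of these barriers start from the separated molecules. The two partners also form a complex, and this minimum at the reactant end of the path is a zero of its own. From that complex, the electronic energy gives a barrier of 20.3 kcal/mol in electronic energy above the complex of the two partners at ωB97M-V/def2-TZVP//B3LYP-D3(BJ)/def2-SVP in the gas phase. The free energy on the same zero is a barrier of 23.4 kcal/mol in free energy (harmonic, 1 atm) above the complex of the two partners at ωB97M-V/def2-TZVP//B3LYP-D3(BJ)/def2-SVP in the gas phase.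

How far apart do the two zeros lie? Counted from the complex of the two partners the barrier in electronic energy at B3LYP-D3(BJ)/def2-SVP in the gas phase is 9.1 kcal/mol higher than counted from the separated molecules. Keep basis-set superposition in mind: with a double-zeta basis, partners that sit close use each other's basis functions, so the complex and the saddle point both come out a few kcal/mol too low relative to the separated molecules.

Where the step leads is the last question. Its product is `FC(F)(F)C1=COS[C@@H]1c1cccc(C(F)(F)F)c1`, the ring of five atoms named above. The step has a -54.1 kcal/mol reaction energy in electronic energy between the minima at the two ends of the path at ωB97M-V/def2-TZVP//B3LYP-D3(BJ)/def2-SVP in the gas phase. The path also has a -61.5 kcal/mol reaction energy in electronic energy between the minima at the two ends of the path at B3LYP-D3(BJ)/def2-SVP in the gas phase.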